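On the alkene `C/[CH:3]=[CH:2]\C=O`, C3 carries a methyl group and C2 carries an aldehyde group, and each of these two carbons also holds one hydrogen. The two groups stand cis across the C3-C2 double bond as drawn. The other reactant, `[N-:8]=[N+:7]=[O:6]`, is a chain of three atoms, O6, N7 and N8, with a formal positive charge on N7 and a formal negative charge on N8. The step as drawn is `[N-:8]=[N+:7]=[O:6].C/[CH:3]=[CH:2]\C=O>>C[C@H:3]1[O:6][N:7]=[N:8][C@H:2]1C=O`. The step drawn here, read from left to right, is a 1,3-dipolar cycloaddition of nitrous oxide to an alkene. The oxygen end, O6, is joined to the methyl-bearing carbon in the new bond O6-C3, and the terminal nitrogen is joined to the aldehyde-bearing carbon in the new bond N8-C2. C3-C2 drops to a single bond, and O6-N7 drops to a single bond. The product `C[C@H:3]1[O:6][N:7]=[N:8][C@H:2]1C=O` is one neutral molecule built on a five-membered ring of O6, N7, N8, C2 and C3, and its two ring carbons are stereocentres. The geometries come from B3LYP-D3(BJ)/def2-SVP and stay the same at both levels; a reaction energy is the difference between the separate, relaxed molecules of the two sides; the comparison is of electronic energies in the gas phase. The reaction energy of this step is -2.1 kcal/mol at B3LYP-D3(BJ)/def2-SVP, -8.7 kcal/mol at ωB97M-V/def2-TZVP; that is a shift of -6.6 kcal/mol. In this class, with 284 steps counted, the same change of level shifts the reaction energy by -4.8 kcal/mol in the median, by -6.0 kcal/mol to -3.9 kcal/mol in eight of ten; this step is among those counted and lies under that span. For a further step of this class, the reaction energy at ωB97M-V/def2-TZVP is estimated as the one at B3LYP-D3(BJ)/def2-SVP less 4.8 kcal/mol, allowing 1.2 kcal/mol, as far as that span reaches from the median; that margin is on the change of level alone. Applied to this step, the rule turns -2.1 kcal/mol into -6.9 kcal/mol (less 4.8 kcal/mol), where ωB97M-V/def2-TZVP gives -8.7 kcal/mol, 1.8 kcal/mol away, outside the margin; without the median shift the two values lie 6.6 kcal/mol apart.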